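What does this step do to its atoms, and how far apart do its barriers lie at two levels of theory?

Start with the drawing, `C[N:9](C)/[C:5](N)=[N:2]\[CH:3](C)N>>C[N:9](C)[CH:3](C)N.N[C:5]#[N:2]`: it puts three nitrogens on C5, and a methyl group, an amino group and one hydrogen on C3. The steps classed with this one are steps that start from one molecule, taken from a public data set and computed anew; they share one pattern of bonds with it: a carbon-nitrogen bond forms, two carbon-nitrogen bonds break and a carbon-nitrogen double bond becomes a triple bond. Membership goes by the changing bonds and by which of them share an atom, not by what else the molecule bears; the largest member has 9 non-hydrogen atoms.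

Of the three nitrogens on C5, N9 bears two methyl groups, another is an unlabelled amino group, and N2 is joined to C5 by the double bond. N2 is joined to C3 by a single bond, and the reactant holds no ring. C3-N9 is the new bond; N9-C5 breaks and C3-N2 breaks. C5-N2, double in the reactant, becomes a triple bond. The reacting atoms C3, N2, C5 and N9 form a ring of four atoms at the saddle point. One product is the amine in which C3 now bears N9 with its two methyl groups beside its amino group, methyl group and hydrogen. The other is cyanamide, `[N:2]#[C:5]N`, with N2 at its end and the amino group on C5.

Electronic energies in the gas phase, barriers from the minimum at the reactant end of the path; both levels on geometries from B3LYP-D3(BJ)/def2-SVP. -2.2 kcal/mol: by so much this step's barrier moves from B3LYP/def2-SVP, 75.2 kcal/mol, to B3LYP-D3(BJ)/def2-SVP, 73.0 kcal/mol. The class's own record, 36 steps computed alike: a median move of -0.8 kcal/mol, eight of ten from -1.7 kcal/mol to -0.1 kcal/mol: this step lies under the lower end of that span. The class moves by -0.8 kcal/mol in the median, by less than its allowance; on a single step the median may help or not; for a next step of this class computed alike, add the class's median to its barrier at B3LYP/def2-SVP and allow 0.9 kcal/mol either way for the barrier at B3LYP-D3(BJ)/def2-SVP: it held in eight of ten or more of these steps. Taken as it is, this step's barrier at B3LYP/def2-SVP misses the one at B3LYP-D3(BJ)/def2-SVP by 2.2 kcal/mol; the class's median added gives a sum of 74.4 kcal/mol, 1.4 kcal/mol away: outside the allowance. This step belongs to the 36 steps counted.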